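In `N#[C:9][CH:1](N)[C:6](N)=[O:4]` the carbon C1 bears three groups besides its hydrogen: an amino group, the cyano group through C9, and the amide carbon C6. C6 in turn bears its own amino group and the carbonyl oxygen O4. In the product `N#[C:9][O:4]/[C:6](N)=[CH:1]/N` the cyano group sits on O4.

Which bonds must change to get from one drawing to the other? C9-O4 forms and C1-C9 breaks. C1-C6 rises to a double bond, and C6-O4 drops to a single bond. The reacting atoms C1, C6, O4 and C9 form a ring of four atoms at the transition state.

What would one expect from the drawings alone? The forecaster reasoned that the amino group on C1 would support positive charge growing there as the cyano group leaves. It thought the cyano group should leave readily and carry the negative charge. The forecaster pictured a cyano group that would come away from C1, drift over C6, and only then bind to O4. C1-C9 was therefore expected to change before C9-O4, and the path was expected to run in two stages through one saddle point. The forecaster judged the product to be the less stable side, so the transition state should lie late. Since no solvent would steady the separated charges, the forecaster expected a large barrier and put a figure on it.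

Two conventions are needed from here on: energies are given in electronic energy at B3LYP-D3(BJ)/def2-SVP in the gas phase, unless something else is named, and a barrier is counted from the minimum at the reactant end of the path. Also, the bond orders are of Wiberg's kind, in the IAO basis.

Where do C9 and O4 stand near the reactant end of the path? In the calculation, at 3% of the stretch of the path in which the bonds change the electronic energy at B3LYP-D3(BJ)/def2-SVP in the gas phase is 24.4 kcal/mol above the minimum at the reactant end of the path, with C9-O4 at 2.17 Å (bond order 0.06), C1-C9 at 1.59 Å (0.94).

The next thing to look at is the top of the climb and its place on the path. As computed, the transition state comes at 66% of the stretch of the path in which the bonds change. The position: the blind forecast that the transition state would be late holds: judged by how far the bond changes have come, the transition state is late.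

How high is that top? The path passes over a barrier in electronic energy above the minimum at the reactant end of the path at B3LYP-D3(BJ)/def2-SVP in the gas phase that comes to 79.8 kcal/mol. A single-point energy on the same geometries yields a barrier in electronic energy above the minimum at the reactant end of the path at ωB97M-V/def2-TZVP//B3LYP-D3(BJ)/def2-SVP in the gas phase that comes to 81.1 kcal/mol. On the height, the blind forecast of 41.0 kcal/mol for the barrier in electronic energy above the minimum at the reactant end of the path at B3LYP-D3(BJ)/def2-SVP in the gas phase lies 38.8 kcal/mol under the calculated value.

What do the two bonds of the cyano group look like just beyond the saddle point? There, at 75% of the stretch of the path in which the bonds change the electronic energy at B3LYP-D3(BJ)/def2-SVP in the gas phase is 77.3 kcal/mol above the minimum at the reactant end of the path, with C9-O4 at 1.42 Å (bond order 0.90), C1-C9 at 2.05 Å (0.28).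

Do the two bonds change one after the other? For the new bond, C9-O4 reaches half of its change at 56% of the stretch of the path in which the bonds change. For the old one, C1-C9 reaches half of its change at 62% of that stretch. As for the sequence, the blind forecast that C1-C9 would change before C9-O4 along the path has the numbers leaning against it: they put C9-O4 ahead, though not by enough on every measure for a firm call.

One question is left, that of the shape of the path. The forecast that the path would run in two stages does not hold: the path runs in one stage.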